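How much of the new ring is in place at the saddle point of this step? The reaction as drawn is `[CH:9]#[N+:5][CH2-:3].C1CC1[N:2]=[CH2:8]>>C1CC1[N:2]1[CH2:3][N:5]=[CH:9][CH2:8]1`. As drawn, from left to right, this step is a 1,3-dipolar cycloaddition of a nitrile ylide to an imine. Partner A is `[CH:9]#[N+:5][CH2-:3]`, which bears C3, N5 and C9, and partner B is `[CH2:8]=[N:2]C1CC1`, which bears N2 and C8.

Start with the drawing. In partner A, C3 is a methylene end with a formal negative charge, N5 bears the formal positive charge, and C9 is the terminal carbon with one hydrogen. In partner B, N2 carries the cyclopropyl group and is doubly bonded to the methylene carbon C8. Two bonds form, C9-C8 and C3-N2, and the ring of the product runs through N2, C3, N5, C9 and C8. C8-N2 drops to a single bond, and N5-C9 drops from a triple to a double bond. The drawing leaves several matters open. How long are the forming bonds at the saddle point? How much bonding do they carry there? Which partner passes charge to the other? How high is the climb, and where does the step end?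

The saddle point has a single imaginary frequency of 386i cm-1, and the optimised structure shows 2.29 Å for C9-C8 and 2.32 Å for C3-N2 at the transition state. For comparison, the finished ring has C9-C8 measuring 1.51 Å at the product end of the path and C3-N2 measuring 1.46 Å. The charges are IAO charges and the bond orders are of Wiberg's kind, in the IAO basis, at B3LYP-D3(BJ)/def2-SVP. The new links carry a bond order of 0.31 for C9-C8 at the transition state and a bond order of 0.25 for C3-N2. What remains in the bonds of the partners themselves? The structure holds a bond order of 1.66 for C8-N2 and a bond order of 1.50 for N5-C3. How far has the ring closure come overall? On average the two forming bonds stand at 27% of their change in bond order. This is an early transition state, and the path has a single stage.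

Turning to the flow of charge, partner A has given up 0.13 e of charge at the transition state, and partner B has taken up 0.13 e of charge at the transition state. Atom by atom, C3 of partner A carries -0.27 e on C3 at the reactant end of the path, then -0.15 e on C3 at the transition state. N2 of partner B carries -0.24 e on N2 at the reactant end of the path, then -0.30 e on N2 at the transition state. On the orbital side, the gap from the HOMO of partner A to the LUMO of partner B at B3LYP-D3(BJ)/def2-SVP, 5.4 eV, is smaller than the gap from the HOMO of partner B to the LUMO of partner A at B3LYP-D3(BJ)/def2-SVP, 6.1 eV.

Now the energy of this structure. What follows is electronic energy with zero-point energy at PBE0-D3(BJ)/def2-TZVP on geometries from B3LYP-D3(BJ)/def2-SVP in the gas phase wherever nothing else is named, with each barrier counted from the separated molecules. The calculation arrives at a barrier of 8.1 kcal/mol in electronic energy with zero-point energy above the separated molecules at PBE0-D3(BJ)/def2-TZVP//B3LYP-D3(BJ)/def2-SVP in the gas phase. How does that figure respond to a change of functional and basis set? With the saddle point and the minima on both sides kept as optimised at B3LYP-D3(BJ)/def2-SVP, the barrier in electronic energy with zero-point energy above the separated molecules in the gas phase comes to 8.3 kcal/mol at B3LYP-D3(BJ)/def2-SVP, 9.1 kcal/mol at M06-2X/6-311+G(d,p), 10.3 kcal/mol at M06-2X/def2-TZVP, 7.2 kcal/mol at PBE0-D3(BJ)/def2-SVP and 8.1 kcal/mol at PBE0-D3(BJ)/def2-TZVP. Where, then, does the step end? For the closed ring, the computed result is a -62.4 kcal/mol reaction energy in electronic energy with zero-point energy between the separate, relaxed molecules of the two sides at PBE0-D3(BJ)/def2-TZVP//B3LYP-D3(BJ)/def2-SVP in the gas phase.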